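Exam question: how high is the barrier of the step `O=[C:8]1[CH:9]=[C:1](Cl)[C@@H:5]1Cl>>O=[C:8]=[CH:9]/[C:1](Cl)=[CH:5]\Cl`, and how does the figure depend on the kind of energy quoted?

C8-C5 is the one bond that breaks, and no new bond forms between atoms that were unbonded. C8-C9 rises to a double bond, C1-C5 rises to a double bond, and C9-C1 drops to a single bond. The reactant is a four-membered ring that carries a ketone oxygen and two chlorine atoms, and the product is an open chain. The oxygen stays on C8, and a chlorine stays on each of C1 and C5. As drawn, from left to right, this step is an electrocyclic ring opening of a cyclobutenone to a vinylketene.

Three questions are open. How high does the saddle point between these two structures stand above the reactant? How far does that height move from one kind of energy to the next? Where does the step end, relative to its start?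

An answer needs a convention. What follows is electronic energy at ωB97M-V/def2-TZVP on geometries from B3LYP-D3(BJ)/def2-SVP in the gas phase wherever nothing else is named, with each barrier counted from the reactant at its lowest located minimum. For the bare electronic energy, the calculation finds a barrier of 32.5 kcal/mol in electronic energy above the reactant at its lowest located minimum at ωB97M-V/def2-TZVP//B3LYP-D3(BJ)/def2-SVP in the gas phase.

Now the corrections, one kind of energy at a time. With zero-point energy included, the step carries a barrier of 30.9 kcal/mol in electronic energy with zero-point energy above the reactant at its lowest located minimum at ωB97M-V/def2-TZVP//B3LYP-D3(BJ)/def2-SVP in the gas phase. Taken as a shift, going from electronic energy to electronic energy with zero-point energy at B3LYP-D3(BJ)/def2-SVP in the gas phase lowers the barrier, counted from the reactant at its lowest located minimum, by 1.7 kcal/mol. Thermal terms bring in the enthalpy, and here the step has a barrier of 30.9 kcal/mol in enthalpy above the reactant at its lowest located minimum at ωB97M-V/def2-TZVP//B3LYP-D3(BJ)/def2-SVP in the gas phase. As a shift, going from electronic energy to enthalpy at B3LYP-D3(BJ)/def2-SVP in the gas phase lowers the barrier, counted from the reactant at its lowest located minimum, by 1.6 kcal/mol.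

The quantity of activation that enters the rate constant of a step is the thermodynamic cost of reaching the transition state from the reactant at fixed temperature and pressure. In its harmonic form, that quantity comes out as a barrier of 30.8 kcal/mol in free energy (harmonic, 1 atm) above the reactant at its lowest located minimum at ωB97M-V/def2-TZVP//B3LYP-D3(BJ)/def2-SVP in the gas phase. As a shift, going from electronic energy to free energy (harmonic, 1 atm) at B3LYP-D3(BJ)/def2-SVP in the gas phase lowers the barrier, counted from the reactant at its lowest located minimum, by 1.7 kcal/mol. The treatment of the low modes is the next choice, and the computed step has a barrier of 30.8 kcal/mol in free energy (low modes after Grimme, 1 atm) above the reactant at its lowest located minimum at ωB97M-V/def2-TZVP//B3LYP-D3(BJ)/def2-SVP in the gas phase. In shift form, going from electronic energy to free energy (low modes after Grimme, 1 atm) at B3LYP-D3(BJ)/def2-SVP in the gas phase lowers the barrier, counted from the reactant at its lowest located minimum, by 1.7 kcal/mol. The standard state is the last choice on this ladder. With harmonic modes the calculation arrives at a barrier of 30.8 kcal/mol in free energy (harmonic, 1 M) above the reactant at its lowest located minimum at ωB97M-V/def2-TZVP//B3LYP-D3(BJ)/def2-SVP in the gas phase. With the low modes treated as before, the step has a barrier of 30.8 kcal/mol in free energy (low modes after Grimme, 1 M) above the reactant at its lowest located minimum at ωB97M-V/def2-TZVP//B3LYP-D3(BJ)/def2-SVP in the gas phase.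

That leaves the end of the path. The step has a reaction energy in electronic energy between the minima at the two ends of the path at ωB97M-V/def2-TZVP//B3LYP-D3(BJ)/def2-SVP in the gas phase that comes to -1.5 kcal/mol. The calculation also gives a reaction energy in electronic energy between the minima at the two ends of the path at B3LYP-D3(BJ)/def2-SVP in the gas phase that comes to -4.6 kcal/mol.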